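Question: for the ring-forming addition of `[CH2:3]=[CH:9][C:4](=[CH2:6])Cl` to `[CH2:7]=[CH:5]C(=O)C(F)(F)F`, how high is the barrier, how long are the two new bonds at the saddle point, and where on the path does the saddle point lie?

The forecaster thought at once of a single ring closure in which a four-carbon unit adds across a carbon-carbon double bond. The drawn structures show what has to happen. C3-C7 forms and C6-C5 forms, and the product is a six-membered carbocycle that carries chlorine on C4 and the trifluoroacetyl group on C5. Partner A is `[CH2:3]=[CH:9][C:4](=[CH2:6])Cl`, which bears C3, C4, C6 and C9, and partner B is `[CH2:7]=[CH:5]C(=O)C(F)(F)F`, which bears C5 and C7.

The forecaster reasoned that the trifluoroacetyl group on C5 would pull electron density out of the neighbouring double bond. It reasoned that C7 should then be the end of that double bond most open to attack, and that the empty orbital of the ketone should lie low. To the forecaster the chlorine on C4 would take a little by induction and give a little back, so that the chlorinated molecule should remain about as ready to donate as its unsubstituted parent. It reasoned further, probably mistakenly, that C3 should be the more reactive end of the four-carbon unit; with chlorine on C4, the more reactive end is usually C6. From this unequal electron demand the forecaster concluded that the two new bonds would not develop evenly. The contact between C3 and C7 was expected to be the tight one, while the contact between C6 and C5 was expected to stay long. The forecaster argued that the exo approach would do nothing to tighten that second contact. On the energy, the forecaster judged that a strongly activated double bond should meet a reasonably good reaction partner over a low barrier, and that the exo approach should add a small cost. The forecaster pictured the saddle point as one reached early, with the two molecules expected to be still apart.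

Now to the calculation, beginning with the geometry. At the saddle point the reacting atoms form a ring of six atoms, in the exo arrangement, with the ketone s-cis. The optimised structure has C3-C7 measuring 2.06 Å at the transition state. On this length, the forecast of 2.10 Å for C3-C7 came out 0.04 Å too long, which counts as a hit. The other new contact appears with C6-C5 measuring 2.54 Å. The forecast of 2.55 Å for C6-C5 came out 0.01 Å too long, which counts as a hit. For scale, the finished ring has C3-C7 measuring 1.53 Å at the product end of the path and C6-C5 measuring 1.55 Å.

Lengths alone do not say how much bonding is present, and for that a definition is needed: by bond order is meant the Wiberg bond order in the IAO basis, by charge the IAO charge, at B3LYP-D3(BJ)/def2-SVP. On that measure, the bond order of C6-C5 at the transition state, 0.23, is smaller than that of C3-C7, 0.45. The four bonds of the old double-bond framework have also moved; among them the calculation finds a C9-C4 bond order of 1.32 at the transition state and a C7-C5 bond order of 1.44. Electron density has shifted between the two molecules as well: partner A has given up 0.13 e of charge at the transition state. The orbital energies give the direction of that shift its background, because the gap from the HOMO of partner B to the LUMO of partner A at B3LYP-D3(BJ)/def2-SVP, 6.7 eV, is larger than the gap from the HOMO of partner A to the LUMO of partner B at B3LYP-D3(BJ)/def2-SVP, 4.1 eV.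

How far along the path does all this place the saddle point? Expressed as progress, C3-C7 has covered 45% of the way to its product bond order at the transition state, and C6-C5 has covered 24% of the way to its product bond order. Over both new bonds, on average the two forming bonds stand at 34% of their change in bond order. Regarding the position of the saddle point, the blind forecast that the transition state would be early holds: the transition state is early.

The energy remains. One convention applies: what follows is electronic energy at ωB97M-V/def2-TZVP on geometries from B3LYP-D3(BJ)/def2-SVP in the gas phase wherever nothing else is named, with each barrier counted from the separated molecules. The climb can be split into what each molecule pays to change shape and what the pair gets back. In that split, the electronic distortion energy of partner A at B3LYP-D3(BJ)/def2-SVP in the gas phase, 17.5 kcal/mol, is larger than that of partner B, 9.2 kcal/mol. Against these costs stands an electronic interaction energy of -18.9 kcal/mol between the two distorted partners at the transition state at B3LYP-D3(BJ)/def2-SVP in the gas phase. At the level of the geometry optimisation this leaves a barrier in electronic energy above the separated molecules at B3LYP-D3(BJ)/def2-SVP in the gas phase that comes to 7.9 kcal/mol. Beyond the saddle point lies the product, with a reaction energy in electronic energy between the separate, relaxed molecules of the two sides at ωB97M-V/def2-TZVP//B3LYP-D3(BJ)/def2-SVP in the gas phase that comes to -47.4 kcal/mol. The answer to the question of height is a barrier in electronic energy above the separated molecules at ωB97M-V/def2-TZVP//B3LYP-D3(BJ)/def2-SVP in the gas phase that comes to 15.2 kcal/mol. Set against this value, the blind forecast of 13.0 kcal/mol for the barrier in electronic energy above the separated molecules at ωB97M-V/def2-TZVP//B3LYP-D3(BJ)/def2-SVP in the gas phase came out 2.2 kcal/mol too low.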